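What can be read off the drawing before any number is asked for? In `F/[CH:8]=[CH:1]\[O:3][CH2:6][CH:2]=[CH2:7]` the oxygen O3 joins two unsaturated arms. On one side stands a vinyl group, C1 and C8, and C8 carries a fluorine. On the other side stands an allyl group: the methylene C6 on the oxygen, then C2, then the terminal methylene C7. The product `F[C@H:8]([CH2:7][CH:2]=[CH2:6])[CH:1]=[O:3]` is an aldehyde with the fluorine on a carbon that now has four different neighbours. Comparing the two drawings, C8-C7 forms and O3-C6 breaks. C1-O3 rises to a double bond and C6-C2 rises to a double bond. C8-C1 drops to a single bond, and C2-C7 drops to a single bond. The reacting atoms form a ring of six atoms at the transition state, and its shape is a boat.

What would one say with the structures alone? The forecaster reasoned that a pericyclic reorganisation of this type should pass through a single transition state, with both bond changes in progress at once. It reasoned that cleavage at the oxygen should run ahead of the carbon-carbon bond making, and that the fluorine on C8 should reinforce this asymmetry. The forecaster judged that the transition state would be central. The forecaster argued that the boat shape should cost energy through eclipsing and poorer overlap at the termini, so that the barrier should sit above the value expected of a chair.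

A sceptic needs conventions before numbers. For the energies, barriers are counted from the minimum at the reactant end of the path; unless something else is named they are given in electronic energy, in the gas phase, at B3LYP-D3(BJ)/def2-SVP. For the bonds, the bond orders are of Wiberg's kind, in the IAO basis and the charges are IAO charges.

Where do the two ends of the ring stand on the way up, and what has been paid there? The place to look is the gap from C8 to C7 and the link from O3 to C6: 24% into the stretch of the path in which the bonds change, the electronic energy at B3LYP-D3(BJ)/def2-SVP in the gas phase stands at 24.4 kcal/mol above the minimum at the reactant end of the path; C8-C7 is 2.58 Å long (bond order 0.11), O3-C6 is 1.81 Å long (0.60).

How high is the top? The path's own summit amounts to a barrier of 28.6 kcal/mol in electronic energy above the minimum at the reactant end of the path at B3LYP-D3(BJ)/def2-SVP in the gas phase. A second level on the same geometry yields a barrier of 33.7 kcal/mol in electronic energy above the minimum at the reactant end of the path at ωB97M-V/def2-TZVP//B3LYP-D3(BJ)/def2-SVP in the gas phase. On the height, the blind forecast of 31.0 kcal/mol for the barrier in electronic energy above the minimum at the reactant end of the path at B3LYP-D3(BJ)/def2-SVP in the gas phase was 2.4 kcal/mol too high.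

Where along the bond changes does that summit lie? In the calculation, the transition state lies at 43% of the stretch of the path in which the bonds change. The blind forecast that the transition state would be central holds: judged by how far the bond changes have come, the transition state is central.

Which of the two bonds has moved further at that place? There, O3-C6 is further along than C8-C7 at the transition state. The midpoints of each change can be asked for separately: O3-C6 reaches half of its change at 34% of the stretch of the path in which the bonds change, and C8-C7 reaches half of its change at 59% of that stretch. Now the sequence. The blind forecast that O3-C6 would change before C8-C7 along the path holds: along the path C8-C7 lags behind O3-C6.

What remains to be checked past the summit is the state of the same two contacts on the product side: 76% into the stretch of the path in which the bonds change, the electronic energy at B3LYP-D3(BJ)/def2-SVP in the gas phase stands at 16.3 kcal/mol above the minimum at the reactant end of the path; C8-C7 is 1.99 Å long (bond order 0.70), O3-C6 is 2.32 Å long (0.08).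

Is there any pause on the way, a second act? As to the profile, the blind forecast that the path would run in one stage holds: the path runs in one stage.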